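In `[CH:8]#[N+:3][S-:7].CC[CH:2]=[C:4](C)C>>CC[C@H:2]1[S:7][N:3]=[CH:8][C:4]1(C)C`, the alkene carbon C2 bears an ethyl group and one hydrogen, the alkene carbon C4 bears two methyl groups, and C8 of the other reactant bears one hydrogen. As drawn, from left to right, this step is a 1,3-dipolar cycloaddition of a nitrile sulfide to an alkene. The nitrile sulfide `[CH:8]#[N+:3][S-:7]` is a chain of three heavy atoms, C8, N3 and S7, with a triple bond C8-N3, a formal positive charge on N3 and a formal negative charge on S7. The alkene `CC[CH:2]=[C:4](C)C` is a branched hydrocarbon of six carbons, with its double bond between C2 and C4. The product `CC[C@H:2]1[S:7][N:3]=[CH:8][C:4]1(C)C` is an uncharged five-membered ring of C2, S7, N3, C8 and C4. Two bonds form, C8-C4 and S7-C2, joining the two ends of the chain to the two alkene carbons. No pair of bonded atoms comes apart: C4-C2 drops to a single bond, and C8-N3 is drawn as a double bond in the product. C2 is a stereocentre in the product, drawn with one configuration. Reaction energies are differences between the separate, relaxed molecules of the two sides; one set of geometries, optimised at B3LYP-D3(BJ)/def2-SVP, serves both levels; all energies are electronic energies in the gas phase. At B3LYP/def2-SVP this step's reaction energy is -35.9 kcal/mol; at B3LYP-D3(BJ)/def2-SVP it is -45.2 kcal/mol; that is a shift of -9.3 kcal/mol. Over 792 counted steps of this class, shifts run from -11.9 kcal/mol to -8.1 kcal/mol in eight cases of ten, with a median of -10.1 kcal/mol; this step is among those counted and lies inside that span. With a further step of this class in hand, the class's rule gives that step's reaction energy at B3LYP-D3(BJ)/def2-SVP as the one at B3LYP/def2-SVP less 10.1 kcal/mol, allowing 2.0 kcal/mol, as far as that span reaches from the median; what the margin covers is the shift's spread among the counted steps, not the error of either level. This step by the rule: -35.9 kcal/mol less 10.1 kcal/mol comes to -46.0 kcal/mol, where B3LYP-D3(BJ)/def2-SVP gives -45.2 kcal/mol; the two values lie 0.8 kcal/mol apart, inside the margin. With the geometries unchanged, a better level, ωB97M-V/def2-TZVP, gives this step a reaction energy of -52.9 kcal/mol.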